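How far does the barrier of this step depend on the kind of calculation, and what do I allow for on a next step of its class?

Begin with the groups on the reacting atoms in the drawing: `[H]/N=[C:9](/N)[CH:1](O)[CH2:7][O:4]CC>>O[CH:1]=[CH2:7].[H]/N=[C:9](/N)[O:4]CC`. The class of this step gathers steps that start from one molecule, drawn from two public data sets and recomputed alike, in each of which, as here, a carbon-oxygen bond forms, a carbon-carbon bond breaks, a carbon-oxygen bond breaks and a carbon-carbon single bond becomes a double bond. The class takes in which changing bonds share an atom and leaves out all else in a structure; in size the members go up to 10 non-hydrogen atoms.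

The reactant is a single open-chain molecule. C9 bears a doubly bonded imino nitrogen and an amino group, and its remaining bond goes to C1. C1 carries a hydroxyl group and one hydrogen. Its neighbour C7 is a methylene carbon whose other bond goes to O4, an ether oxygen that also bears an ethyl group. Along the chain the reacting atoms run C9, C1, C7, O4, with C9 and O4 at the two ends.

Two bonds break: C1-C9 and C7-O4. The new bond C9-O4 forms between the two ends of that chain, and C1-C7 rises to a double bond. At the saddle point C9, C1, C7 and O4 form a ring of four atoms. One product is vinyl alcohol, in which C1 bears its hydroxyl group and a double bond to C7, now a methylene end. In the other product, C9 bears O4 where it bore C1.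

Electronic energies in the gas phase, barriers from the minimum at the reactant end of the path; both levels on geometries from B3LYP-D3(BJ)/def2-SVP. +6.3 kcal/mol: by so much this step's barrier moves from B3LYP-D3(BJ)/def2-SVP, 77.1 kcal/mol, to ωB97M-V/def2-TZVP, 83.4 kcal/mol. That move has a median of +3.6 kcal/mol in its class (343 steps computed alike) and runs from +0.9 kcal/mol to +6.6 kcal/mol in eight of ten: this step lies inside that span. What carries over to a next step computed alike is the barrier at B3LYP-D3(BJ)/def2-SVP plus the class's median, with an allowance of 3.0 kcal/mol, as an estimate of the barrier at ωB97M-V/def2-TZVP: of the steps counted, eight of ten or more bear that out. This step's own barriers, 77.1 kcal/mol at B3LYP-D3(BJ)/def2-SVP and 83.4 kcal/mol at ωB97M-V/def2-TZVP, differ by 6.3 kcal/mol; once the median is added the distance is 2.7 kcal/mol (the sum: 80.7 kcal/mol): within the allowance. The 343 steps counted include this step.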